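`CC(=O)[CH:9]=[N+:7]=[N-:1].Fc1c(F)c(F)c(C[C:8]#[CH:3])c(F)c1F`

Two new bonds have to be made in this step, C9-C8 and N1-C3, and the reaction as drawn is `CC(=O)[CH:9]=[N+:7]=[N-:1].Fc1c(F)c(F)c(C[C:8]#[CH:3])c(F)c1F>>CC(=O)[C@@H:9]1[N:7]=[N:1][CH:3]=[C:8]1Cc1c(F)c(F)c(F)c(F)c1F`. As drawn, from left to right, this step is a 1,3-dipolar cycloaddition of a diazo compound to an alkyne. In the diazo compound, C9 carries a hydrogen and the acetyl group and is joined to N7, the central nitrogen. N1 is the terminal nitrogen; the drawing puts a formal plus charge on N7 and a formal minus charge on N1. In the alkyne, C3 is the terminal carbon with its hydrogen, and C8 carries the methylene group that links it to the pentafluorophenyl ring. C9 is to bond to C8, and N1 to C3. On the product side the drawing shows a five-membered ring, running C9, N7, N1, C3, C8 and back to C9. C9-N7 drops to a single bond. C8-C3, drawn triple in the alkyne, is drawn double in the new ring, and N7-N1 is drawn double on both sides. C9 keeps its hydrogen and the acetyl group and is now a ring carbon with four single bonds.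

Three matters stay open here: the place of the transition state on the path, its height, and the relation between C9-C8 and N1-C3 along the way. Two conventions are needed to read the path. Bond orders are Wiberg bond orders in the IAO basis. Unless the sentence names something else, read every energy as electronic energy at B3LYP-D3(BJ)/def2-SVP in the gas phase and every barrier as measured from the complex of the two partners.

Turning to C9-C8 and N1-C3, at 24% of the stretch of the path in which the bonds change, the electronic energy at B3LYP-D3(BJ)/def2-SVP in the gas phase is 21.2 kcal/mol above the complex of the two partners, with C9-C8 at 2.45 Å (bond order 0.18), N1-C3 at 2.26 Å (0.20). Where on the path does the transition state lie? The transition state is reached at 36% of the stretch of the path in which the bonds change. How high does it stand? The calculation finds a 23.2 kcal/mol barrier above the complex of the two partners, in electronic energy at B3LYP-D3(BJ)/def2-SVP in the gas phase. Beside it stands a 25.6 kcal/mol barrier above the complex of the two partners, in electronic energy at ωB97M-V/def2-TZVP//B3LYP-D3(BJ)/def2-SVP in the gas phase. How far have the two forming bonds come at that saddle point? At the transition state the two forming bonds stand, on average, at 30% of their change in bond order; under 40% counts as early and over 60% as late, so it is early; the per cent of the stretch measures something else, the place on the way. Which of them, C9-C8 or N1-C3, has come further there? C9-C8 and N1-C3 are about equally far along at the transition state. And over the whole stretch, do these two bonds change together or one after the other? Along the path C9-C8 and N1-C3 change together. C9-C8 reaches half of its change at 50% of the stretch of the path in which the bonds change, and N1-C3 reaches half of its change at 52% of that stretch. The path runs in one stage.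

Back at C9-C8 and N1-C3, at 99% of the stretch of the path in which the bonds change, the electronic energy at B3LYP-D3(BJ)/def2-SVP in the gas phase is 32.1 kcal/mol below the complex of the two partners, with C9-C8 at 1.60 Å (bond order 0.97), N1-C3 at 1.51 Å (1.04). The path goes on beyond the point at 99% of that stretch: the energy there is still 7.2 kcal/mol above the minimum at the product end of the path. In the calculation, the step as a whole carries a -39.3 kcal/mol reaction energy between the minima at the two ends of the path, in electronic energy at B3LYP-D3(BJ)/def2-SVP in the gas phase.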